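Let us begin with what the drawing shows. The reactant `[H]/N=C1/C[O:7][CH2:3][O:8]1` is a five-membered ring. C3 is a methylene carbon that sits between the two ring oxygens, O7 and O8, and it carries H3a and H3b. On its other side O8 is bonded to the ring carbon that bears the exocyclic imine group, while O7 is bonded to the second methylene of the ring. The whole step is `[H]/N=C1/C[O:7][CH2:3][O:8]1>>[H][H].[H]/N=C1/C[O+:7]=[C-:3][O:8]1`.

We read the bond changes off the two sides. C3-H3a breaks, C3-H3b breaks, and H3a-H3b forms, so dihydrogen `[H][H]` leaves from a single carbon. What remains is `[H]/N=C1/C[O+:7]=[C-:3][O:8]1`, where C3 has only its two oxygen neighbours, drawn with a formal negative charge on C3 and a formal positive charge on O7. At the saddle point the reacting atoms C3, H3a and H3b form a ring of three atoms.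

Two questions stand on the board. How high is the climb to that saddle point? And how much does the number move when we change the level while keeping the structures as they were optimised? We fix our convention: what follows is electronic energy at B3LYP-D3(BJ)/def2-SVP in the gas phase wherever nothing else is named, with each barrier counted from the minimum at the reactant end of the path.

For the climb, the calculation gives a barrier of 82.7 kcal/mol in electronic energy above the minimum at the reactant end of the path at B3LYP-D3(BJ)/def2-SVP in the gas phase. For the far end of the path it gives a reaction energy of 55.3 kcal/mol in electronic energy between the minima at the two ends of the path at B3LYP-D3(BJ)/def2-SVP in the gas phase.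

We start with the same functional, stripped of its correction. As the calculation has it, at B3LYP-D3(BJ)/def2-SVP, in electronic energy, the D3(BJ) dispersion term moves the barrier, counted from the minimum at the reactant end of the path, by 0.6 kcal/mol, which counts as about the same.

Next we change functional and basis set. The calculation finds that going from B3LYP-D3(BJ)/def2-SVP to M06-2X/def2-TZVP//B3LYP-D3(BJ)/def2-SVP, in electronic energy in the gas phase, raises the barrier, counted from the minimum at the reactant end of the path, by 7.9 kcal/mol. For the reaction energy there, we write down a reaction energy of 54.9 kcal/mol in electronic energy between the minima at the two ends of the path at M06-2X/def2-TZVP//B3LYP-D3(BJ)/def2-SVP in the gas phase.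

Then the third functional, where the calculation finds that going from B3LYP-D3(BJ)/def2-SVP to ωB97M-V/def2-TZVP//B3LYP-D3(BJ)/def2-SVP, in electronic energy in the gas phase, raises the barrier, counted from the minimum at the reactant end of the path, by 5.0 kcal/mol. Its value for the far end is a reaction energy of 53.0 kcal/mol in electronic energy between the minima at the two ends of the path at ωB97M-V/def2-TZVP//B3LYP-D3(BJ)/def2-SVP in the gas phase.

To close, we write all four barriers in one line on the board: with the saddle point and the minima on both sides kept as optimised at B3LYP-D3(BJ)/def2-SVP, the barrier in electronic energy above the minimum at the reactant end of the path in the gas phase comes to 83.3 kcal/mol at B3LYP/def2-SVP, 90.6 kcal/mol at M06-2X/def2-TZVP, 87.7 kcal/mol at ωB97M-V/def2-TZVP and 82.7 kcal/mol at B3LYP-D3(BJ)/def2-SVP.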